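Look first at what is drawn: `CC[S@H+:7][SiH2-:8]>>CC[S:7][SiH3:8]`. Sulfur S7 carries an ethyl group, the hydrogen H7 and the silicon Si8, and it bears a formal positive charge. Si8 bears a formal negative charge and two further hydrogens. On the right-hand side both formal charges are gone, and Si8 holds three hydrogens, the former H7 among them. What has to change in the bonds as drawn? Si8-H7 forms and S7-H7 breaks.

As drawn, from left to right, this step is a shift of a hydrogen from sulfur to silicon in the Lewis adduct of a silylene with a single thiol molecule, the second half of the insertion into the S-H bond, computed in the gas phase.

The drawing gives no energy, and a careful reader asks two things of any energy offered for it. How high is the saddle point between these two structures? And how much does that height depend on the level at which it is read? To answer, one has to know where the structures come from. The saddle point and the minima on both sides were optimised at B3LYP-D3(BJ)/def2-SVP, and each of the three further levels is a single point on those structures. The level is B3LYP-D3(BJ)/def2-SVP in the gas phase, the energies are given in electronic energy and a barrier is counted from the reactant at its lowest located minimum, unless something else is named.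

What does a change of level do to this barrier, before any height is read? For the first of the single-point levels, set against B3LYP-D3(BJ)/def2-SVP, M06-2X/def2-TZVP//B3LYP-D3(BJ)/def2-SVP raises the barrier, counted from the reactant at its lowest located minimum, by 2.4 kcal/mol; both barriers are in electronic energy in the gas phase. Is a shift of that kind there at every level? At the second, set against B3LYP-D3(BJ)/def2-SVP, PBE0-D3(BJ)/def2-TZVP//B3LYP-D3(BJ)/def2-SVP moves the barrier, counted from the reactant at its lowest located minimum, by 0.3 kcal/mol: the two values count as about the same; both barriers are in electronic energy in the gas phase. At the third, set against B3LYP-D3(BJ)/def2-SVP, ωB97X-D/def2-TZVP//B3LYP-D3(BJ)/def2-SVP raises the barrier, counted from the reactant at its lowest located minimum, by 2.5 kcal/mol; both barriers are in electronic energy in the gas phase.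

A shift is a difference, and the heights themselves are still to be read. What are they? The calculation gives a barrier of 15.9 kcal/mol above the reactant at its lowest located minimum, in electronic energy at B3LYP-D3(BJ)/def2-SVP in the gas phase. The first single point brings a barrier of 18.3 kcal/mol above the reactant at its lowest located minimum, in electronic energy at M06-2X/def2-TZVP//B3LYP-D3(BJ)/def2-SVP in the gas phase. The second brings a barrier of 16.2 kcal/mol above the reactant at its lowest located minimum, in electronic energy at PBE0-D3(BJ)/def2-TZVP//B3LYP-D3(BJ)/def2-SVP in the gas phase. The third brings a barrier of 18.4 kcal/mol above the reactant at its lowest located minimum, in electronic energy at ωB97X-D/def2-TZVP//B3LYP-D3(BJ)/def2-SVP in the gas phase.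

One question is left open: what separates the two ends of the path, the charged structure on the left and the uncharged one on the right? The level of the optimisation yields a reaction energy that comes to -42.7 kcal/mol between the reactant and the product, each at its lowest located minimum, in electronic energy at B3LYP-D3(BJ)/def2-SVP in the gas phase. The first single point brings a reaction energy that comes to -44.8 kcal/mol between the reactant and the product, each at its lowest located minimum, in electronic energy at M06-2X/def2-TZVP//B3LYP-D3(BJ)/def2-SVP in the gas phase. The second brings a reaction energy that comes to -43.5 kcal/mol between the reactant and the product, each at its lowest located minimum, in electronic energy at PBE0-D3(BJ)/def2-TZVP//B3LYP-D3(BJ)/def2-SVP in the gas phase. The third brings a reaction energy that comes to -45.9 kcal/mol between the reactant and the product, each at its lowest located minimum, in electronic energy at ωB97X-D/def2-TZVP//B3LYP-D3(BJ)/def2-SVP in the gas phase.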